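In `Clc1ccc([CH:5]=[N+:6]=[N-:1])cc1.c1coc([C:7]#[CH:4])c1>>Clc1ccc([C@@H:5]2[N:6]=[N:1][C:7](c3ccco3)=[CH:4]2)cc1`, you have two new bonds to make: C5-C4 and N1-C7. What happens to the bonds already there? C5-N6 is double on the left and drops to a single bond, while C4-C7 is triple on the left and double on the right. In the product, C5, N6, N1, C7 and C4 make up a ring of five atoms, with the chlorophenyl group on C5 and the furan ring on C7. The step drawn here, read from left to right, is a 1,3-dipolar cycloaddition of a diazo compound to an alkyne.

The saddle point and the minima on both sides were optimised at B3LYP-D3(BJ)/def2-SVP, the geometry's own level. Every other level you meet today is a single point on those optimised structures. Two questions are open. How high is the barrier at each level? And how far does each value lie from the one at the geometry's own level?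

Before any energy, one convention: unless something else is named, an energy here is an electronic energy at B3LYP-D3(BJ)/def2-SVP in the gas phase and a barrier is counted from the separated molecules. Start with the geometry's own level. The calculation gives a barrier of 12.0 kcal/mol in electronic energy above the separated molecules at B3LYP-D3(BJ)/def2-SVP in the gas phase. For the whole step, you have a reaction energy that comes to -51.6 kcal/mol in electronic energy between the separate, relaxed molecules of the two sides at B3LYP-D3(BJ)/def2-SVP in the gas phase.

Now keep the basis set and change the functional. What do you get with PBE0-D3(BJ)/def2-SVP? The saddle point comes out with a barrier of 11.1 kcal/mol in electronic energy above the separated molecules at PBE0-D3(BJ)/def2-SVP//B3LYP-D3(BJ)/def2-SVP in the gas phase. The two sides of the reaction are separated by a reaction energy that comes to -60.3 kcal/mol in electronic energy between the separate, relaxed molecules of the two sides at PBE0-D3(BJ)/def2-SVP//B3LYP-D3(BJ)/def2-SVP in the gas phase. Set that beside your starting value: going from B3LYP-D3(BJ)/def2-SVP to PBE0-D3(BJ)/def2-SVP//B3LYP-D3(BJ)/def2-SVP, in electronic energy in the gas phase, moves the barrier, counted from the separated molecules, by 0.9 kcal/mol: the two values count as about the same.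

Next, take one functional with two basis sets, beginning with M06-2X/6-31G(d). Here you find a barrier of 13.7 kcal/mol in electronic energy above the separated molecules at M06-2X/6-31G(d)//B3LYP-D3(BJ)/def2-SVP in the gas phase. The step as a whole has a reaction energy that comes to -57.6 kcal/mol in electronic energy between the separate, relaxed molecules of the two sides at M06-2X/6-31G(d)//B3LYP-D3(BJ)/def2-SVP in the gas phase. Going from B3LYP-D3(BJ)/def2-SVP to M06-2X/6-31G(d)//B3LYP-D3(BJ)/def2-SVP, in electronic energy in the gas phase, raises the barrier, counted from the separated molecules, by 1.7 kcal/mol.

And with the basis set of M06-2X/6-311+G(d,p)? You now read a barrier of 15.0 kcal/mol in electronic energy above the separated molecules at M06-2X/6-311+G(d,p)//B3LYP-D3(BJ)/def2-SVP in the gas phase. Across the step, there is a reaction energy that comes to -52.9 kcal/mol in electronic energy between the separate, relaxed molecules of the two sides at M06-2X/6-311+G(d,p)//B3LYP-D3(BJ)/def2-SVP in the gas phase. Going from B3LYP-D3(BJ)/def2-SVP to M06-2X/6-311+G(d,p)//B3LYP-D3(BJ)/def2-SVP, in electronic energy in the gas phase, raises the barrier, counted from the separated molecules, by 3.0 kcal/mol.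

Two levels remain, sharing one basis set: ωB97M-V/def2-TZVP and ωB97X-D/def2-TZVP. What does the former give? The computed saddle point has a barrier of 15.2 kcal/mol in electronic energy above the separated molecules at ωB97M-V/def2-TZVP//B3LYP-D3(BJ)/def2-SVP in the gas phase. For the step, you get a reaction energy that comes to -55.6 kcal/mol in electronic energy between the separate, relaxed molecules of the two sides at ωB97M-V/def2-TZVP//B3LYP-D3(BJ)/def2-SVP in the gas phase. Going from B3LYP-D3(BJ)/def2-SVP to ωB97M-V/def2-TZVP//B3LYP-D3(BJ)/def2-SVP, in electronic energy in the gas phase, raises the barrier, counted from the separated molecules, by 3.2 kcal/mol.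

Finally, the latter. Its saddle point stands at a barrier of 17.6 kcal/mol in electronic energy above the separated molecules at ωB97X-D/def2-TZVP//B3LYP-D3(BJ)/def2-SVP in the gas phase. The step itself has a reaction energy that comes to -53.6 kcal/mol in electronic energy between the separate, relaxed molecules of the two sides at ωB97X-D/def2-TZVP//B3LYP-D3(BJ)/def2-SVP in the gas phase. Going from B3LYP-D3(BJ)/def2-SVP to ωB97X-D/def2-TZVP//B3LYP-D3(BJ)/def2-SVP, in electronic energy in the gas phase, raises the barrier, counted from the separated molecules, by 5.6 kcal/mol.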